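`C[C:7](C)([OH:6])[C:3](C)(C)[CH:8]=O`

Both reactants share one carbon skeleton. C7 bears the hydroxyl oxygen O6 and two methyl groups, its neighbour C3 bears two methyl groups and the carbonyl carbon C8, and the whole step reads `C[C:7](C)([OH:6])[C:3](C)(C)[CH:8]=O>>C[C:7](C)=[C:3](C)C.O=[CH:8][OH:6]` for the hydrogen member and `C[C:7](C)([OH:6])[C:3](C)(C)[C:8](N)=O>>C[C:7](C)=[C:3](C)C.N[C:8](=O)[OH:6]` for the amino member. Between reactant and products the C8-O6 bond forms, C3-C8 breaks and C7-O6 breaks, while C7-C3 rises to a double bond. The reacting atoms O6, C7, C3 and C8 make up a ring of four atoms at the transition state. The one change sits directly on C8, an atom that gains one bond and gives up another: a hydrogen in `CC(C)(O)C(C)(C)C=O`, an amino group in `CC(C)(O)C(C)(C)C(N)=O`. The alkene product `CC(C)=C(C)C` is common to both, and the second product is `O=CO` or `NC(=O)O`.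

The forecaster reasoned that an amino group on C8 would feed its lone pair into the carbonyl group and thereby stabilise the reactant. It reasoned that C8 would then be a poorer target for O6, and that part of the reactant's stabilisation would be given up at the transition state. The stabilisation of the carbamic acid product was expected to arrive too late to help. The forecaster expected the hydrogen member to have the lower barrier, with a gap that would correspond to the disrupted portion of the amide's stabilisation.

On the convention for the energies, what follows is electronic energy at B3LYP-D3/TZVP in the gas phase wherever nothing else is named, with each barrier counted from the reactant as the data set optimised it on its own. The energies are the RGD1 data set's own, at B3LYP-D3/TZVP; the set assigned each saddle point to its reaction with a trained classifier and reports no path followed from any of them at a DFT level; bond orders and charges are ours, at B3LYP-D3(BJ)/def2-SVP on the data set's geometries. Which member comes out below: the blind forecast that the hydrogen member would have the lower barrier holds: the barrier in electronic energy at B3LYP-D3/TZVP in the gas phase (above the reactant as the data set optimised it on its own) for the hydrogen member, 49.1 kcal/mol, is lower than that for the amino member, 63.9 kcal/mol. As for the size of the difference, the blind forecast of 5.0 kcal/mol for the gap by which the hydrogen member would lie below the other, both barriers taken in electronic energy at B3LYP-D3/TZVP in the gas phase (above the reactant as the data set optimised it on its own), came out 9.8 kcal/mol too small. Stated from one member to the other, the barrier in electronic energy at B3LYP-D3/TZVP in the gas phase (above the reactant as the data set optimised it on its own) of the amino member lies 14.8 kcal/mol above that of the hydrogen member.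

The two transition states can now be set side by side, and bond orders are Wiberg bond orders in the IAO basis, at B3LYP-D3(BJ)/def2-SVP on the data set's geometries. The group stands on C8. The bond to ask about next is C8-O6, and with it the shares of change of all three bonds: the two members are about the same in the C8-O6 distance, the share of its change in bond order that C8-O6 has made, the share of its change in bond order that C3-C8 has made and the share of its change in bond order that C7-O6 has made, all at the transition state. For the bond that C8 gives up, C3-C8 at the transition state of the hydrogen member, 1.74 Å, is shorter than that bond at the transition state of the amino member, 1.79 Å. The bond across the ring is C7-O6, where C7-O6 at the transition state of the hydrogen member, 2.08 Å, is shorter than that bond at the transition state of the amino member, 2.12 Å. Within the hydrogen member, at the transition state of the hydrogen member, C8-O6 is further along than C3-C8, and at the transition state of the hydrogen member, C3-C8 is less advanced than C7-O6. Within the amino member, at the transition state of the amino member, C3-C8 is less advanced than C8-O6, and C7-O6 is further along than C3-C8 at the transition state of the amino member. On the position of the saddle point between the two sides, the transition state is central in both members. There remains the energy of the products, for which the reaction energy in electronic energy at B3LYP-D3/TZVP in the gas phase (between the molecules of the two sides, each as the data set optimised it on its own) for the hydrogen member, 7.0 kcal/mol, is lower than that for the amino member, 16.2 kcal/mol.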